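How high is the barrier for this step on palladium? We put the step on the board and read it from the metal outward: `[Pd:2]<-1([c:5]2c(O[C@@H](C(N/N=C/c3ccc[nH]3)=O)C)ccc(c2)F)(<-[CH:4](=[CH2:1]1)C(=O)OC)([Br:3])<-[P:6](C)(C)C>>[Pd:2]1<-2(<-[P:6](C)(C)C)(<-[c:5]3(c(ccc([cH]23)F)O[C@H](C)C(N/N=C/c2ccc[nH]2)=O)[CH2:1][C@@H:4]1C(=O)OC)[Br:3]`. Behind the energies and geometries stands the neural network potential OrbMol v2. Pd2 holds C5 of an aromatic ring that also carries fluorine and an ether oxygen, and that oxygen leads to a side chain ending in a hydrazone on a pyrrole ring. C4 bears a methyl ester, and C1 is a terminal methylene bonded to C4. An arrow shows a ligand atom that lends electrons to the metal, and neighbouring carbons with arrows are held side-on as one unit. The ligands on Pd2 at the start include trimethylphosphine and bromide. What happens here is the shift of an aryl carbon from palladium to a bound alkene. As drawn, C5-C1 forms, Pd2-C1 breaks, C4-C1 drops from a double to a single bond, Pd2-C4 turns from a dative into a single bond and Pd2-C5 loosens.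

The drawing leaves us with questions. Which groups stand across the metal from one another? At the start C5 stands across Pd2 from Br3, at the end C4 from P6, and no rearranged form was calculated. Does the alkene have to turn before C5 can reach C1? The alkene starts near the plane of the other ligands, so no turn from an upright form is in the barrier. How far does C5 have to travel to C1? C5-C1 is 2.70 Å in the starting form, 1.96 Å at the top of the barrier and 1.52 Å in the final form. And what happens to the bonds on the metal while that goes on? In the starting form Pd2-C5 is 2.02 Å, at the top of the barrier 2.11 Å. Pd2-C1 goes from 2.38 Å through 2.37 Å at the top of the barrier to 2.71 Å. What does the alkene itself do on the way? C4-C1 measures 1.42 Å at the top of the barrier, against 1.35 Å in the starting form and 1.52 Å in the final form. Pd2-C4 is 2.13 Å at the top of the barrier and 2.07 Å in the final form. How does the angle at the metal respond? The angle C5-Pd2-C4 is 107° in the starting form and 87° at the top of the barrier. What of the phosphine and the bromide? In the starting form Pd2-P6 is 2.27 Å, at the top of the barrier 2.32 Å, in the final form 2.39 Å. Pd2-Br3 runs from 2.55 Å through 2.48 Å at the top of the barrier to 2.46 Å. Where does the aryl ring finish? The ring that moved stays on Pd2 at the end, side-on through C5 and its neighbour. This is a single step of the cycle, from a complex treated as already formed.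

Now we turn to the energies. OrbMol v2 was fitted to ωB97M-V/def2-TZVPD; a small network trained at that level on like steps corrected the electronic energies. Back to our opening question. The measure is gas-phase electronic energy, from the starting minimum, if nothing else is said. We read a barrier that comes to 12.3 kcal/mol in electronic energy, and a barrier that comes to 12.9 kcal/mol in free energy (298 K, one atmosphere, low modes treated after Grimme) beside it. The barrier belongs to one initial conformer. The end lies 7.9 kcal/mol below the start in electronic energy, and in free energy at 298 K the end lies at -6.5 kcal/mol against the start. The correction enters the electronic energy only, and the thermal terms are the potential's own.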